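How high is the barrier of this step, and how far does the number differ from one level of theory to another?

Start with the ring of atoms in which the bonds change: in `C1C[C:9](=[CH2:7])[C:3]1=[CH2:6].N#C[C:4]#[C:5]C#N>>N#C[C:4]1=[C:5](C#N)[CH2:7][C:9]2=[C:3](CC2)[CH2:6]1`, the reacting atoms at the saddle point form a ring of six atoms, C6, C3, C9, C7, C5 and C4. As drawn, from left to right, this step is a Diels-Alder reaction with an alkyne as the dienophile.

Now read the structures. The first partner is a four-membered ring with a methylene end on each of two neighbouring ring carbons: C6 sits on C3 and C7 sits on C9. The second partner has a carbon-carbon triple bond, C4-C5, with a cyano group on each of its carbons. Two bonds form, C6-C4 and C7-C5. C6-C3 drops to a single bond, C9-C7 drops to a single bond, and C3-C9 rises to a double bond. C4-C5 is drawn as a double bond in the product. The product keeps the four-membered ring, now fused to a new six-membered ring.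

The saddle point and the minima on both sides were optimised at B3LYP-D3(BJ)/def2-SVP in the gas phase, and every other level here is a single point on those structures. How high does the saddle point stand above the two molecules? How far from zero does the reaction energy lie? And what does each number become when the level changes?

Unless something else is named, an energy here is an electronic energy at B3LYP-D3(BJ)/def2-SVP in the gas phase and a barrier is counted from the separated molecules. For the saddle point, the calculation gives a barrier of 9.4 kcal/mol above the separated molecules, in electronic energy at B3LYP-D3(BJ)/def2-SVP in the gas phase. Across the whole step there is a reaction energy that comes to -64.5 kcal/mol between the separate, relaxed molecules of the two sides, in electronic energy at B3LYP-D3(BJ)/def2-SVP in the gas phase.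

Now the single points, one level after another. Begin with B3LYP/6-31G(d). On the saddle point it yields a barrier of 16.3 kcal/mol above the separated molecules, in electronic energy at B3LYP/6-31G(d)//B3LYP-D3(BJ)/def2-SVP in the gas phase. For the two sides of the step it yields a reaction energy that comes to -58.3 kcal/mol between the separate, relaxed molecules of the two sides, in electronic energy at B3LYP/6-31G(d)//B3LYP-D3(BJ)/def2-SVP in the gas phase. How far does this barrier stand from the one we began with? Going from B3LYP-D3(BJ)/def2-SVP to B3LYP/6-31G(d)//B3LYP-D3(BJ)/def2-SVP, in electronic energy in the gas phase, raises the barrier, counted from the separated molecules, by 6.9 kcal/mol.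

Next take M06-2X/6-311+G(d,p). The saddle point now comes out with a barrier of 12.1 kcal/mol above the separated molecules, in electronic energy at M06-2X/6-311+G(d,p)//B3LYP-D3(BJ)/def2-SVP in the gas phase. The step as a whole carries a reaction energy that comes to -67.7 kcal/mol between the separate, relaxed molecules of the two sides, in electronic energy at M06-2X/6-311+G(d,p)//B3LYP-D3(BJ)/def2-SVP in the gas phase. And the shift for the barrier? Going from B3LYP-D3(BJ)/def2-SVP to M06-2X/6-311+G(d,p)//B3LYP-D3(BJ)/def2-SVP, in electronic energy in the gas phase, raises the barrier, counted from the separated molecules, by 2.7 kcal/mol.

Then comes one functional at two basis sets, ωB97X-D/def2-SVP and then ωB97X-D/def2-TZVP. With the first of these the saddle point has a barrier of 13.2 kcal/mol above the separated molecules, in electronic energy at ωB97X-D/def2-SVP//B3LYP-D3(BJ)/def2-SVP in the gas phase. For the step as drawn the calculation arrives at a reaction energy that comes to -73.7 kcal/mol between the separate, relaxed molecules of the two sides, in electronic energy at ωB97X-D/def2-SVP//B3LYP-D3(BJ)/def2-SVP in the gas phase. What shift is that? Going from B3LYP-D3(BJ)/def2-SVP to ωB97X-D/def2-SVP//B3LYP-D3(BJ)/def2-SVP, in electronic energy in the gas phase, raises the barrier, counted from the separated molecules, by 3.8 kcal/mol.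

The second level assigns the saddle point a barrier of 14.7 kcal/mol above the separated molecules, in electronic energy at ωB97X-D/def2-TZVP//B3LYP-D3(BJ)/def2-SVP in the gas phase. The step as drawn then carries a reaction energy that comes to -68.4 kcal/mol between the separate, relaxed molecules of the two sides, in electronic energy at ωB97X-D/def2-TZVP//B3LYP-D3(BJ)/def2-SVP in the gas phase. And its shift for the barrier? Going from B3LYP-D3(BJ)/def2-SVP to ωB97X-D/def2-TZVP//B3LYP-D3(BJ)/def2-SVP, in electronic energy in the gas phase, raises the barrier, counted from the separated molecules, by 5.3 kcal/mol.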